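The five-membered ring of `N#C[c:5]1[cH:8][cH:9]o[cH:6]1` holds one oxygen and four carbons. C6 and C9 are the two carbons next to that oxygen. C5, the neighbour of C6, carries the cyano group, while C8, the neighbour of C9, carries only hydrogen. The two ends of the ring's carbon chain are therefore not alike: one has the cyano group on the adjacent carbon, the other has not.

The second molecule, `N/C(=[O+]/[B-](Cl)(Cl)Cl)[CH:3]=[CH2:7]`, is an alkene of two carbons. C7 is the free methylene end. C3 carries the amide carbon, whose oxygen is bound to a boron with three chlorines; as drawn, the oxygen has a positive formal charge and the boron a negative one.

The product `N#C[C:5]1=[CH:8][C@H:9]2O[C@@H:6]1[CH2:7][C@@H:3]2/C(N)=[O+]\[B-](Cl)(Cl)Cl` tells which atoms meet. C9-C3 forms and C6-C7 forms, so the methylene end goes to the ring carbon beside the cyano-bearing C5, and the substituted alkene carbon goes to the other side of the oxygen. C3-C7 drops to a single bond. Within the former ring, C9-C8 drops to a single bond, as does C5-C6, and C8-C5 rises to a double bond. The oxygen remains as a bridge between C6 and C9. The reacting atoms form a ring of six atoms at the transition state, and the arrangement treated is exo, with the alkene partner s-trans and the boron syn.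

Three things are open. Do the two new bonds change side by side or one after the other? Where on the path does the top lie? How high is it?

Two conventions are needed to follow the path: bond orders are Wiberg bond orders in the IAO basis, and energies are given in electronic energy at B3LYP-D3(BJ)/def2-SVP in the gas phase, unless something else is named, and a barrier is counted from the complex of the two partners.

The place to look on the reactant side of the path is the pair of contacts between the two molecules, the methylene end at C6 and the substituted carbon at C9. In the calculation, 26% into the stretch of the path in which the bonds change, the electronic energy at B3LYP-D3(BJ)/def2-SVP in the gas phase stands at 11.5 kcal/mol above the complex of the two partners; C9-C3 is 2.60 Å long (bond order 0.11), C6-C7 is 2.20 Å long (0.26).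

Where does the top come? According to the computed path, the transition state comes at 42% of the stretch of the path in which the bonds change. Its height there is a barrier in electronic energy above the complex of the two partners at B3LYP-D3(BJ)/def2-SVP in the gas phase that comes to 15.1 kcal/mol. A single-point energy on the same geometries gives a barrier in electronic energy above the complex of the two partners at ωB97M-V/def2-TZVP//B3LYP-D3(BJ)/def2-SVP in the gas phase that comes to 18.8 kcal/mol.

Beyond the top the same two contacts are the thing to watch, each with its length and its bond order. At this next stop, 52% into the stretch of the path in which the bonds change, the electronic energy at B3LYP-D3(BJ)/def2-SVP in the gas phase stands at 13.9 kcal/mol above the complex of the two partners; C9-C3 is 2.42 Å long (bond order 0.29), C6-C7 is 1.79 Å long (0.70).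

That leaves the question of sequence between the two new bonds. Over the whole course, along the path C9-C3 lags behind C6-C7.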